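The forecaster's first look at `C[C:4]1=[CH:7][C:1](=O)[C@@:9]1(C)Cl>>C/[C:4]([CH:7]=[C:1]=O)=[C:9](/C)Cl` went to the four-membered ring of C1, C7, C4 and C9. As drawn, that ring holds a carbonyl group at C1, a methyl group at C4 and a hydrogen at C7, while C9 carries a methyl group and a chlorine. As drawn, from left to right, this step is an electrocyclic ring opening of a cyclobutenone to a vinylketene. Reading the two sides against each other, C1-C9 breaks and no new bond forms between atoms that were apart. C1-C7 rises to a double bond, C4-C9 rises to a double bond, and C7-C4 drops to a single bond. On the right, C1 stands in a ketene unit, double bonded to C7 and to oxygen, and C9 keeps its methyl group and its chlorine.

The forecaster reasoned that the chlorine on C9 should ease the opening. It argued that a lone pair on that chlorine could feed electron density into the developing pi system as the ring bond lengthened. The forecaster thought that the methyl group on C4 would add a small stabilization to the emerging diene-like system. The carbonyl at C1 was thought to help as well because the forming ketene would already be partly prepared. It reasoned that the cost of the cumulene should weigh against all this and roughly balance what the opening of the ring would release. From that balance the forecaster concluded that the transition state should be central and neither early nor late. The forecaster pictured C1-C9 stretched well beyond a single bond and still short of separation at that point. The forecaster judged that the reorganization would be moderately demanding and that the chlorine and the methyl groups should soften it.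

The calculation speaks to these points one at a time. The path has a single stage, and its saddle point has a single imaginary frequency of 475i cm-1. For the breaking bond, the optimised structures place a C1-C9 distance of 1.57 Å at the reactant end of the path beside a C1-C9 distance of 2.12 Å at the transition state. The forecast of 2.15 Å for C1-C9 came out 0.03 Å too long, which counts as a hit.

The next question is how far each bond has travelled at the saddle point. Charges are IAO charges and bond orders are Wiberg bond orders in the IAO basis, at B3LYP-D3(BJ)/def2-SVP. The computed structure has C1-C9 with a bond order of 0.38 at the transition state, alongside C1-C7 with a bond order of 1.36 and C4-C9 with a bond order of 1.30. The ring bond drawn double on the left shows C7-C4 with a bond order of 1.36. C1-C9 stands at 60% of its change in bond order. As for the look of the transition state, the blind forecast that the transition state would be central does not hold: this is a late transition state.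

The two atoms of the breaking bond can also be followed by their charges. At the carbonyl end the calculation sets C1 with a charge of 0.37 e at the reactant end of the path beside C1 with a charge of 0.39 e at the transition state. At the other end stands C9 with a charge of 0.01 e at the reactant end of the path, beside C9 with a charge of -0.07 e at the transition state.

That leaves the energies. Barriers are counted from the minimum at the reactant end of the path; unless something else is named they are given in electronic energy, in the gas phase, at ωB97M-V/def2-TZVP//B3LYP-D3(BJ)/def2-SVP. Between the two ends of the path the calculation places a 3.1 kcal/mol reaction energy in electronic energy between the minima at the two ends of the path at ωB97M-V/def2-TZVP//B3LYP-D3(BJ)/def2-SVP in the gas phase. The climb to the saddle point comes out as a barrier of 29.7 kcal/mol in electronic energy above the minimum at the reactant end of the path at ωB97M-V/def2-TZVP//B3LYP-D3(BJ)/def2-SVP in the gas phase. The blind forecast of 27.0 kcal/mol for the barrier in electronic energy above the minimum at the reactant end of the path at ωB97M-V/def2-TZVP//B3LYP-D3(BJ)/def2-SVP in the gas phase came out 2.7 kcal/mol too low.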